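`CS[C:8](=[S:3])[O:7][C:2]1(C(F)(F)F)CCC[CH2:4]1>>CS[C:8]([SH:3])=[O:7].FC(F)(F)[C:2]1=[CH:4]CCC1`

`CS[C:8](=[S:3])[O:7][C:2]1(C(F)F)CCC[CH2:4]1>>CS[C:8]([SH:3])=[O:7].FC(F)[C:2]1=[CH:4]CCC1`

Read from left to right, both reactions drawn here are of one class: each is a Chugaev elimination.

Same in both: the skeleton and the reacting atoms. Each starting molecule is a cyclopentane ring whose C2 carries O7, and O7 leads on to C8, the carbon of a xanthate unit with a double bond to S3 and a methylthio group. C4 is the ring neighbour of C2 and bears H4. Going round H4, C4, C2, O7, C8, S3 gives a ring of six atoms, and these are the reacting atoms. H4-S3 forms, H4-C4 breaks and C2-O7 breaks. C4-C2 rises to a double bond, O7-C8 rises to a double bond, and C8-S3 drops to a single bond. The one change: the trifluoromethyl member has a trifluoromethyl group on C2, the difluoromethyl member a difluoromethyl group there, one fluorine swapped for hydrogen. That group sits directly on C2, an atom that loses its bond to O7, and its own bonds are drawn alike on both sides. Products: a methyl dithiocarbonate, identical for both members, with C8 double-bonded to O7 and S3 holding the former H4; and a cyclopentene with its double bond between C2 and C4, still carrying the group that C2 started with.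

The geometries come from the gas phase for both media; the kind of energy and the level stay the same throughout: electronic energy, at B3LYP-D3(BJ)/def2-SVP; the zero of both barriers is the reactant at its lowest located minimum; at 1.0 kcal/mol or less a gap counts as too close to call.

For the trifluoromethyl member the barrier in the gas phase is 29.0 kcal/mol, for the difluoromethyl member it is 27.6 kcal/mol; the difluoromethyl member's is the lower by 1.4 kcal/mol.

The trifluoromethyl member comes to a barrier of 28.1 kcal/mol in a conductor-like polarizable continuum model of toluene, the difluoromethyl member to one of 26.6 kcal/mol; between the two lies a gap of 1.5 kcal/mol, the difluoromethyl member being the lower.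

The trifluoromethyl member's barrier moves by -0.9 kcal/mol from the gas phase to the conductor-like model of toluene, the difluoromethyl member's by -1.0 kcal/mol; the difluoromethyl member's barrier less the trifluoromethyl member's makes a gap of -1.4 kcal/mol before the change and of -1.5 kcal/mol after, a move of 0.1 kcal/mol.

Taking the counted pairs of the class together, 119 pairs of 134 reactions, by size, the median move is 0.8 kcal/mol for a barrier and 0.3 kcal/mol for a gap, and eight gaps of ten move by 0.6 kcal/mol or less; taken over the 86 pairs whose gap is called in the gas phase: the same order in the conductor-like model of toluene in 80, the other order in none, too close to call in 6; this pair is one of those counted.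

Should a further pair of this class come up, the estimate of the gap in the conductor-like model of toluene is the gap in the gas phase, to within 0.6 kcal/mol in eight cases of ten; the barriers themselves move at least twice as far: 0.8 kcal/mol in the median against 0.3 kcal/mol; none of these numbers says how accurate the continuum model is.

The gap of this pair moves by 0.1 kcal/mol, which lies within the 0.6 kcal/mol that covers eight cases of ten; the pair's order holds: the difluoromethyl member has the lower barrier in the gas phase and in the conductor-like model of toluene.

How often such an estimate holds was counted on some computed cases of the class; for further cases it may hold less often.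

Outside that comparison, on the same geometries, the more reliable ωB97M-V/def2-TZVP gives gas-phase barriers of 36.1 kcal/mol for the trifluoromethyl member and 33.8 kcal/mol for the difluoromethyl member.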